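Start with the drawing: `Fc1ccc([C:9]([CH:4]=[CH2:1])=[CH2:2])cc1.N#C/[CH:5]=[CH:8]/Cl>>N#C[C@H:5]1[CH2:2][C:9](c2ccc(F)cc2)=[CH:4][CH2:1][C@@H:8]1Cl`. On the diene, a fluorophenyl group sits on the inner carbon C9, right next to the methylene end C2. The other inner carbon, C4, carries only hydrogen and leads to the second methylene end, C1. On the dienophile, C5 carries the cyano group and C8 carries the chlorine. C1-C8 and C2-C5 are the new bonds, and they close a six-membered ring in the product. C4-C9 rises to a double bond, while C1-C4, C9-C2 and C8-C5 each drop to a single bond.

As drawn, from left to right, this step is a Diels-Alder reaction.

The forecaster reasoned that the aryl group would lower the barrier against an unsubstituted diene. The forecaster mistakenly assumed that the cyano group on C5 would draw the attack of C2 to that carbon, whereas a cyano group makes the far carbon, C8, the electrophilic end. It thought that the cisoid diene shape and a twisted aryl ring would cost some energy on the way up. The forecaster concluded that these effects would give the barrier of an activated but uncatalysed reaction. For the energy of the whole step, the forecaster reasoned that the two new sigma bonds would outweigh the lost pi bonds. It expected the aryl group to stay conjugated with the ring alkene. The chlorine and the cyano group on neighbouring saturated carbons should trim the energy released slightly.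

Unless something else is named, an energy here is an electronic energy at ωB97M-V/def2-TZVP on geometries from B3LYP-D3(BJ)/def2-SVP in the gas phase and a barrier is counted from the separated molecules. The calculation arrives at a barrier that comes to 18.9 kcal/mol above the separated molecules, in electronic energy at ωB97M-V/def2-TZVP//B3LYP-D3(BJ)/def2-SVP in the gas phase. On the height of the climb, the blind forecast of 19.0 kcal/mol for the barrier in electronic energy above the separated molecules at ωB97M-V/def2-TZVP//B3LYP-D3(BJ)/def2-SVP in the gas phase came out 0.1 kcal/mol too high, which counts as a hit.

Where does the count start? The minimum at the reactant end of the path offers a second starting point, and from there the same saddle point has a barrier that comes to 22.1 kcal/mol above the complex of the two partners, in electronic energy at ωB97M-V/def2-TZVP//B3LYP-D3(BJ)/def2-SVP in the gas phase. The two zeros can also be compared on the method that built the geometries: counted from the complex of the two partners the barrier in electronic energy at B3LYP-D3(BJ)/def2-SVP in the gas phase is 4.6 kcal/mol higher than counted from the separated molecules. The depth of the complex is no sharp number here: in a double-zeta basis close partners borrow each other's basis functions, and that lowers both the complex and the transition state by a few kcal/mol against the separated molecules.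

Next comes the choice of method. Keeping the structures of the saddle point and of the minima on both sides as B3LYP-D3(BJ)/def2-SVP gave them, the barrier in electronic energy above the separated molecules in the gas phase is 11.9 kcal/mol at B3LYP-D3(BJ)/def2-SVP, 14.8 kcal/mol at M06-2X/6-31G(d), 10.5 kcal/mol at PBE0-D3(BJ)/def2-SVP, 20.5 kcal/mol at ωB97X-D/def2-TZVP and 18.9 kcal/mol at ωB97M-V/def2-TZVP. Take the methods one at a time. With B3LYP-D3(BJ)/def2-SVP as the reference, M06-2X/6-31G(d)//B3LYP-D3(BJ)/def2-SVP gives a barrier, counted from the separated molecules, that is 2.9 kcal/mol higher, in electronic energy in the gas phase. Moving to the second method, with B3LYP-D3(BJ)/def2-SVP as the reference, PBE0-D3(BJ)/def2-SVP//B3LYP-D3(BJ)/def2-SVP gives a barrier, counted from the separated molecules, that is 1.4 kcal/mol lower, in electronic energy in the gas phase. And for the third, with B3LYP-D3(BJ)/def2-SVP as the reference, ωB97X-D/def2-TZVP//B3LYP-D3(BJ)/def2-SVP gives a barrier, counted from the separated molecules, that is 8.6 kcal/mol higher, in electronic energy in the gas phase.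

That leaves where the step leads. The path has a -43.0 kcal/mol reaction energy between the minima at the two ends of the path, in electronic energy at ωB97M-V/def2-TZVP//B3LYP-D3(BJ)/def2-SVP in the gas phase. The geometry method itself gives a -40.0 kcal/mol reaction energy between the minima at the two ends of the path, in electronic energy at B3LYP-D3(BJ)/def2-SVP in the gas phase. The free molecules show a -50.7 kcal/mol reaction energy between the separate, relaxed molecules of the two sides, in electronic energy at ωB97M-V/def2-TZVP//B3LYP-D3(BJ)/def2-SVP in the gas phase. The blind forecast of -36.0 kcal/mol for the reaction energy in electronic energy between the separate, relaxed molecules of the two sides at ωB97M-V/def2-TZVP//B3LYP-D3(BJ)/def2-SVP in the gas phase came out 14.7 kcal/mol too high.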